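I start at the reactant end of the path, where every bond stands as drawn in `COC(=O)[CH-][N+]#CC(F)(F)F`. Here is the whole step: `CO[C:1](=[O:7])[CH-:8][N+:2]#[C:5]C(F)(F)F>>CO[c:1]1[o:7][c:5](C(F)(F)F)[n:2][cH:8]1`. The step drawn here, read from left to right, is a ring closure of a C-acyl nitrile ylide to an oxazole.

I take the left side atom by atom. C1 carries the methoxy group and has a double bond to O7. C1 is also joined to C8. C8 bears one hydrogen and the negative charge. C8 is joined to N2, and N2 bears the positive charge. N2 has a triple bond to C5. C5 carries the trifluoromethyl group. That gives me an open chain of five atoms: O7, C1, C8, N2, C5.

Now the right side. The product `CO[c:1]1[cH:8][n:2][c:5](C(F)(F)F)[o:7]1` has a five-membered ring and no formal charges. The ring atoms are O7, C1, C8, N2 and C5, with the methoxy group still on C1, the trifluoromethyl group still on C5 and the hydrogen still on C8. One bond forms: C5-O7, and it closes the ring. Nothing is drawn as breaking. C1-O7 drops to a single bond. C8-C1 rises to a double bond. C5-N2 is drawn triple on the left and double on the right. I hold on to that list and turn to the path.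

I need energies and bond orders now. Here the level is B3LYP-D3(BJ)/def2-SVP in the gas phase, energies are told in electronic energy and a barrier is measured from the minimum at the reactant end of the path, save where something else is named. Bond orders are Wiberg bond orders in the IAO basis.

The bond to watch is C5-O7, the new one. At 26% of the stretch of the path in which the bonds change, the electronic energy at B3LYP-D3(BJ)/def2-SVP in the gas phase is 7.9 kcal/mol above the minimum at the reactant end of the path, with C5-O7 at 2.35 Å (bond order 0.17).

Where does the transition state lie? The transition state lies at 40% of the stretch of the path in which the bonds change.

How high is the barrier? The calculation finds an 8.4 kcal/mol barrier in electronic energy above the minimum at the reactant end of the path at B3LYP-D3(BJ)/def2-SVP in the gas phase. Beside it stands a 7.5 kcal/mol barrier in electronic energy above the minimum at the reactant end of the path at ωB97M-V/def2-TZVP//B3LYP-D3(BJ)/def2-SVP in the gas phase.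

How far has C5-O7 come at the transition state? At the transition state the forming bond stands at 21% of its change in bond order; under 40% counts as early and over 60% as late, so it is early; the per cent of the stretch measures something else, the place on the way.

At what place on the path has C5-O7 made half of its change? C5-O7 has made half of its change by 65% of the stretch of the path in which the bonds change.

I note the overall shape and move on. The path runs in one stage.

Now I return to C5-O7 once more, on the other side of the transition state. At 96% of the stretch of the path in which the bonds change, the electronic energy at B3LYP-D3(BJ)/def2-SVP in the gas phase is 12.0 kcal/mol below the minimum at the reactant end of the path, with C5-O7 at 1.45 Å (bond order 0.97).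

From the point at 96% of that stretch the energy has 11.7 kcal/mol yet to fall to the minimum at the product end of the path. For the step, the calculation gives a -23.7 kcal/mol reaction energy in electronic energy between the minima at the two ends of the path at B3LYP-D3(BJ)/def2-SVP in the gas phase.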